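`O=C(c1ccc[n:1][c:5]1[N:2]=[N+:3]=[N-:4])C(F)(F)F>>O=C(c1ccc[n:1]2[n:4][n:3][n:2][c:5]12)C(F)(F)F`

`CCc1ccc[n:1][c:5]1[N:2]=[N+:3]=[N-:4]>>CCc1ccc[n:1]2[c:5]1[n:2][n:3][n:4]2`

The two reactions drawn here belong to one class: read from left to right, each is an azide-tetrazole ring closure.

The same core serves in the trifluoroacetyl member and the ethyl member: a pyridine ring with an azide group on the carbon beside the ring nitrogen. That ring nitrogen is N1 and that carbon is C5. The azide is the chain N2, N3, N4, joined to C5 through N2 and ending in N4. As drawn, N3 carries a formal plus charge and N4 a formal minus charge.

In both reactions the free end of the azide bonds to the ring nitrogen: N1-N4 forms. This is the one new bond, and no bond breaks as drawn. C5-N2 gains double-bond character. The atoms N1, N4, N3, N2 and C5 now make a five-membered ring of four nitrogens and one carbon, fused to the six-membered ring at N1 and C5. The formal charges are gone from the drawing.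

C5 has two ring neighbours: N1 and an unlabelled carbon. That carbon holds the one group that differs. In the trifluoroacetyl member it is a ketone carbonyl carrying a trifluoromethyl group; in the ethyl member it is a plain ethyl group. The group therefore stands next to C5 and two bonds from N1, on a ring carbon with no drawn bond change. Each product keeps its group on that carbon.

No lower barrier is named where the two lie within 1.0 kcal/mol; a barrier means, for both members, the height above the reactant at its lowest located minimum; the kind of energy and the medium stay the same throughout: electronic energy, in the gas phase; both levels use one set of geometries, optimised at B3LYP-D3(BJ)/def2-SVP.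

The barriers at B3LYP/def2-SVP are 21.2 kcal/mol for the trifluoroacetyl member and 20.0 kcal/mol for the ethyl member; the ethyl member's is the lower by 1.2 kcal/mol.

For the trifluoroacetyl member the barrier at B3LYP-D3(BJ)/def2-SVP is 20.7 kcal/mol, for the ethyl member it is 19.5 kcal/mol, a gap of 1.2 kcal/mol with the ethyl member as the lower.

With the change of level the trifluoroacetyl member's barrier moves by -0.5 kcal/mol and the ethyl member's by -0.5 kcal/mol; the gap, the ethyl member's barrier less the trifluoroacetyl member's, stays at -1.2 kcal/mol: unchanged to the tenth.

With 424 pairs of 368 reactions of this class counted, a gap moves by 0.1 kcal/mol in the median where a barrier moves by 0.6 kcal/mol (sizes alone), and by 0.1 kcal/mol or less in eight pairs of ten; 86 of the pairs have a gap that is called at B3LYP/def2-SVP: at B3LYP-D3(BJ)/def2-SVP the order is kept in 79 of these, turned round in none and too close to call in 7; the count takes in this pair too.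

As for a further pair of this class, the gap at B3LYP/def2-SVP carries over to B3LYP-D3(BJ)/def2-SVP as it is, within 0.1 kcal/mol in eight cases of ten; against a gap's 0.1 kcal/mol, a barrier's own median move is 0.6 kcal/mol: twice as much or more; these numbers are on the change of level alone, not on how true either level is.

This pair's own move of the gap, 0.0 kcal/mol, lies within the 0.1 kcal/mol that covers eight cases of ten; the order of the two holds, with the ethyl member the lower at B3LYP/def2-SVP as at B3LYP-D3(BJ)/def2-SVP.

How often such an estimate holds was counted on some computed cases of the class; for further cases it may hold less often.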